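Trust nothing that cannot be read off the drawing, so begin with the drawing: `CCC[C:4]#[N+:9][S-:5].Clc1cccc([C:1]#[N:2])c1>>CCC[c:4]1[n:9][s:5][c:1](-c2cccc(Cl)c2)[n:2]1`. On the left, C4 carries a propyl chain and a triple bond to N9. N9 holds the positive formal charge and is bonded to S5, which holds the negative one and carries nothing else. In the second molecule, C1 carries a benzene ring with a chlorine in the meta position, and its triple bond runs to N2, a terminal nitrogen with no further group. Neither C4 nor C1 bears a hydrogen. On the right, the propyl chain stays on C4 and the chlorine-bearing benzene ring stays on C1.

The step drawn here, read from left to right, is a 1,3-dipolar cycloaddition of a nitrile sulfide to a cyano group.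

The labels name what has to happen: two bonds form, C4-N2 and S5-C1. N9 stays bonded to both C4 and S5, and N2 stays bonded to C1, so the drawing closes a ring through those atoms. The molecule on the right has a five-membered ring with one sulfur, two nitrogens and two carbons. C4-N9 and N2-C1, drawn triple on the left, stand as ring bonds on the right. The drawing settles which bonds must form. It leaves open how high the barrier stands, where the transition state lies and what the new bonds look like along the way.

A sceptic wants the terms fixed. Unless something else is named, barriers are counted from the complex of the two partners and given in electronic energy, in the gas phase, at B3LYP-D3(BJ)/def2-SVP. By bond order is meant the Wiberg bond order in the IAO basis, by charge the IAO charge.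

What do C4-N2 and S5-C1 measure on the way to the transition state? Once 24% of the stretch of the path in which the bonds change lies behind, the electronic energy at B3LYP-D3(BJ)/def2-SVP in the gas phase has come to 12.2 kcal/mol above the complex of the two partners; C4-N2 measures 2.19 Å (bond order 0.19), S5-C1 measures 2.69 Å (0.19).

Where does the transition state lie? The transition state lies at 31% of the stretch of the path in which the bonds change.

How high does it stand? The calculation gives a barrier that comes to 12.8 kcal/mol in electronic energy above the complex of the two partners at B3LYP-D3(BJ)/def2-SVP in the gas phase. Right beside it stands a barrier that comes to 15.2 kcal/mol in electronic energy above the complex of the two partners at ωB97M-V/def2-TZVP//B3LYP-D3(BJ)/def2-SVP in the gas phase.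

How far have the bond changes come at that saddle point? Judged by how far the bond changes have come at the transition state, 22% on average (under 40% early, over 60% late), the transition state is early; the per cent of the stretch says where it lies on the way, which is another measure. Along the path the bonds change in one stage.

Back to the two labelled pairs. What do C4-N2 and S5-C1 measure on the far side of the transition state? Once 75% of the stretch of the path in which the bonds change lies behind, the electronic energy at B3LYP-D3(BJ)/def2-SVP in the gas phase has come to 17.5 kcal/mol below the complex of the two partners; C4-N2 measures 1.46 Å (bond order 1.06), S5-C1 measures 2.20 Å (0.80).

Careful: the point at 75% of that stretch is not the path's end: its energy stands 26.2 kcal/mol above the minimum at the product end of the path. The calculation assigns the step a -43.7 kcal/mol reaction energy in electronic energy between the minima at the two ends of the path at B3LYP-D3(BJ)/def2-SVP in the gas phase.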